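`COC(=O)C[N:1]=[N+:5]=[N-:7].CO/[CH:4]=[CH:9]/C`

How high is the barrier of this step, and how far does the number differ from one level of theory to another?

Start with the ring of five reacting atoms at the saddle point, N1, N5, N7, C4 and C9, and find them in the reaction as drawn: `COC(=O)C[N:1]=[N+:5]=[N-:7].CO/[CH:4]=[CH:9]/C>>COC(=O)C[N:1]1[N:5]=[N:7][C@H:4](OC)[C@H:9]1C`. On the left, N1, N5 and N7 are a chain of three nitrogen atoms, and N1 carries the methylene group that leads to the ester group. The other molecule has a double bond between C4 and C9; C4 carries the methoxy group and C9 the methyl group. On the right, the drawing has a five-membered ring. N1-C9 forms, and N7-C4 forms. N1-N5 drops to a single bond, and C9-C4 drops to a single bond. As drawn, from left to right, this step is a 1,3-dipolar cycloaddition of an azide to an alkene.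

The saddle point and the minima on both sides were optimised at B3LYP-D3(BJ)/def2-SVP, and every other level is a single point on those geometries. That leaves three questions open. What does going to each other level do to the barrier? How high is the barrier at each level? How far apart do the two sides of the reaction lie in energy? Before any number, a word on how to read them: unless the sentence names something else, read every energy as electronic energy at B3LYP-D3(BJ)/def2-SVP in the gas phase and every barrier as measured from the separated molecules.

Begin with the shifts. One level keeps the functional of the optimisation and has another basis set. Going from B3LYP-D3(BJ)/def2-SVP to B3LYP-D3(BJ)/6-31G(d)//B3LYP-D3(BJ)/def2-SVP, in electronic energy in the gas phase, lowers the barrier, counted from the separated molecules, by 1.1 kcal/mol. The remaining level has another functional and another basis set. Going from B3LYP-D3(BJ)/def2-SVP to ωB97X-D/def2-TZVP//B3LYP-D3(BJ)/def2-SVP, in electronic energy in the gas phase, raises the barrier, counted from the separated molecules, by 9.0 kcal/mol.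

Now the barriers themselves, in the same order of levels, starting from the level of the optimisation. For this step the calculation finds a barrier that comes to 16.3 kcal/mol above the separated molecules, in electronic energy at B3LYP-D3(BJ)/def2-SVP in the gas phase. Next comes a barrier that comes to 15.2 kcal/mol above the separated molecules, in electronic energy at B3LYP-D3(BJ)/6-31G(d)//B3LYP-D3(BJ)/def2-SVP in the gas phase. The row closes with a barrier that comes to 25.3 kcal/mol above the separated molecules, in electronic energy at ωB97X-D/def2-TZVP//B3LYP-D3(BJ)/def2-SVP in the gas phase.

The two sides of the reaction take the same order of levels. The computed step has a reaction energy that comes to -29.1 kcal/mol between the separate, relaxed molecules of the two sides, in electronic energy at B3LYP-D3(BJ)/def2-SVP in the gas phase. Next stands a reaction energy that comes to -30.4 kcal/mol between the separate, relaxed molecules of the two sides, in electronic energy at B3LYP-D3(BJ)/6-31G(d)//B3LYP-D3(BJ)/def2-SVP in the gas phase. The row closes with a reaction energy that comes to -29.3 kcal/mol between the separate, relaxed molecules of the two sides, in electronic energy at ωB97X-D/def2-TZVP//B3LYP-D3(BJ)/def2-SVP in the gas phase.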